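`N#C/[CH:9]=[CH:6]/[CH:7]=[CH2:1].COC(=O)[C:2]#[C:8]C`

Start with the ring of atoms in which the bonds change: at the saddle point of this step the reacting atoms form a ring of six, C1, C7, C6, C9, C2 and C8. Where do those atoms come from? Read the reaction as drawn: `N#C/[CH:9]=[CH:6]/[CH:7]=[CH2:1].COC(=O)[C:2]#[C:8]C>>COC(=O)[C:2]1=[C:8](C)[CH2:1][CH:7]=[CH:6][C@H:9]1C#N`.

On the left you have an open chain of four carbons, C9, C6, C7 and C1, with the cyano group on C9 and a methylene end at C1. Beside it stands the alkyne, with the ester group on C2 and a methyl group on C8. The step drawn here, read from left to right, is a Diels-Alder reaction with an alkyne as the dienophile. Turning an acyl group about its bond to the alkyne carbon can give more than one saddle point, and only one of them is given here, so its barrier is not shown to be the lowest; in a check of twelve reactions of ester and ketone alkynes (b3lyp-d3bj with def2-svp, three starts each, one group turned) two or three were found, the next about as high as the lowest on ten.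

What must happen to the bonds? Two new bonds form: C1-C8 closes one side of the ring and C9-C2 closes the other. C7-C6, drawn single on the left, rises to a double bond. C1-C7 and C6-C9 each drop to a single bond. C8-C2, drawn triple on the left, stands double on the right. The product is a ring of six carbons, with the ester group on C2, the methyl group on C8 and the cyano group on C9.

The saddle point and the minima on both sides were optimised at B3LYP-D3(BJ)/def2-SVP, and every other level you meet in this case is a single point on those geometries. How high is the barrier at the level of the optimisation? What does each single point give? And how far does each of those numbers stand from the first one?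

Now to the energies: here the level is B3LYP-D3(BJ)/def2-SVP in the gas phase, energies are told in electronic energy and a barrier is measured from the separated molecules, save where something else is named. The calculation gives a 15.3 kcal/mol barrier at B3LYP-D3(BJ)/def2-SVP in the gas phase, in electronic energy, above the separated molecules. Next comes a 25.3 kcal/mol barrier at B3LYP/6-31G(d)//B3LYP-D3(BJ)/def2-SVP in the gas phase, in electronic energy, above the separated molecules. Then you meet a 19.4 kcal/mol barrier at M06-2X/6-311+G(d,p)//B3LYP-D3(BJ)/def2-SVP in the gas phase, in electronic energy, above the separated molecules. The third single point yields a 20.0 kcal/mol barrier at ωB97X-D/def2-SVP//B3LYP-D3(BJ)/def2-SVP in the gas phase, in electronic energy, above the separated molecules. The fourth yields a 21.6 kcal/mol barrier at ωB97X-D/6-311+G(d,p)//B3LYP-D3(BJ)/def2-SVP in the gas phase, in electronic energy, above the separated molecules.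

What about the product side of the step? Here you start from a reaction energy of -60.8 kcal/mol at B3LYP-D3(BJ)/def2-SVP in the gas phase, in electronic energy, between the separate, relaxed molecules of the two sides. Next stands a reaction energy of -50.0 kcal/mol at B3LYP/6-31G(d)//B3LYP-D3(BJ)/def2-SVP in the gas phase, in electronic energy, between the separate, relaxed molecules of the two sides. Then comes a reaction energy of -59.7 kcal/mol at M06-2X/6-311+G(d,p)//B3LYP-D3(BJ)/def2-SVP in the gas phase, in electronic energy, between the separate, relaxed molecules of the two sides. The third single point yields a reaction energy of -67.6 kcal/mol at ωB97X-D/def2-SVP//B3LYP-D3(BJ)/def2-SVP in the gas phase, in electronic energy, between the separate, relaxed molecules of the two sides. The fourth yields a reaction energy of -60.7 kcal/mol at ωB97X-D/6-311+G(d,p)//B3LYP-D3(BJ)/def2-SVP in the gas phase, in electronic energy, between the separate, relaxed molecules of the two sides.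

So how far does each barrier stand from the level of the optimisation? Take the single points in the order you have just met them.

From B3LYP-D3(BJ)/def2-SVP to B3LYP/6-31G(d)//B3LYP-D3(BJ)/def2-SVP the barrier, counted from the separated molecules, rises by 10.0 kcal/mol; both barriers are in electronic energy in the gas phase. Next, from B3LYP-D3(BJ)/def2-SVP to M06-2X/6-311+G(d,p)//B3LYP-D3(BJ)/def2-SVP the barrier, counted from the separated molecules, rises by 4.1 kcal/mol; both barriers are in electronic energy in the gas phase. Then, from B3LYP-D3(BJ)/def2-SVP to ωB97X-D/def2-SVP//B3LYP-D3(BJ)/def2-SVP the barrier, counted from the separated molecules, rises by 4.7 kcal/mol; both barriers are in electronic energy in the gas phase. Finally, from B3LYP-D3(BJ)/def2-SVP to ωB97X-D/6-311+G(d,p)//B3LYP-D3(BJ)/def2-SVP the barrier, counted from the separated molecules, rises by 6.3 kcal/mol; both barriers are in electronic energy in the gas phase.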